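`[CH2:6]=[N+:2]=[N-:8].CS(=O)(=O)/[N:7]=[CH:1]/C`

Which bonds change, and between which atoms, when diazomethane meets the sulfonyl imine of acetaldehyde? The ring of five reacting atoms at the saddle point runs C6, N2, N8, N7, C1 and back to C6, in the reaction `[CH2:6]=[N+:2]=[N-:8].CS(=O)(=O)/[N:7]=[CH:1]/C>>CS(=O)(=O)[N:7]1[N:8]=[N:2][CH2:6][C@@H:1]1C`. As drawn, from left to right, this step is a 1,3-dipolar cycloaddition of a diazo compound to an imine.

The diazo compound, `[CH2:6]=[N+:2]=[N-:8]`, is a chain of three atoms. C6 carries two hydrogens and is doubly bonded to N2, and N2 is doubly bonded to the terminal N8. N2 bears the formal positive charge and N8 the formal negative charge. The imine, `CS(=O)(=O)/[N:7]=[CH:1]/C`, has its double bond between C1 and N7. C1 carries a hydrogen and a methyl group. N7 carries the methanesulfonyl group, whose sulfur holds two oxygens and a methyl group of its own. As drawn, the methyl group on C1 and the sulfonyl group on N7 stand on opposite sides of that double bond.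

Two bonds form. C6-C1 is a new bond from the methylene end of the diazo compound to the imine carbon, and N8-N7 is a new bond from the terminal nitrogen to the imine nitrogen. C6-N2 drops to a single bond, and C1-N7 drops to a single bond. N2-N8 is drawn as a double bond on both sides of the arrow.

The product, `CS(=O)(=O)[N:7]1[N:8]=[N:2][CH2:6][C@@H:1]1C`, holds a new five-membered ring, and the formal charges of N2 and N8 are gone. In that ring C1 bears a hydrogen and the methyl group and is drawn as a stereocentre, N7 bears the sulfonyl group, and C6 is a methylene group between C1 and N2.

B3LYP-D3(BJ)/def2-SVP, gas phase, for energies, geometries and harmonic frequencies alike; in this class two molecules meet at the saddle point, and both barriers count from the separated molecules. The energy that vibrations keep at absolute zero, the zero-point energy, differs between starting point and saddle point: that difference is added. In electronic energy 4.7 kcal/mol, with zero-point energy 7.1 kcal/mol: this reaction's correction comes to +2.4 kcal/mol. Over 54 counted reactions of the class: a median of +1.7 kcal/mol, +1.2 kcal/mol to +2.1 kcal/mol for four in five. For a further reaction of the class: its electronic barrier plus 1.7 kcal/mol, margin 0.5 kcal/mol: enough in at least four of five counted reactions. Here: 6.4 kcal/mol by the sum, 7.1 kcal/mol by the calculation: 0.7 kcal/mol apart, outside the margin.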